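`CN([C@@H]1C[C:7](=[O:3])c2ccccc21)[C@H]1CCOc2ccccc21.[IrH+:4]<-1<-2<-3<-4<-5([O:5]CC[NH:6]5C)<-[cH]5[cH]4[cH]1[cH]3[cH-]25`

A: Look first at what stays the same on both sides: the indane frame, the chroman frame, the methylated amine that joins them, and on the metal the cyclopentadienyl ring and the ethylene chain between N6 and O5.

B: Then let us see the whole step: `CN([C@@H]1C[C:7](=[O:3])c2ccccc21)[C@H]1CCOc2ccccc21.[IrH+:4]<-1<-2<-3<-4<-5([O:5]CC[NH:6]5C)<-[cH]5[cH]4[cH]1[cH]3[cH-]25>>CN([C@@H]1C[C@@H:7]([OH:3])c2ccccc21)[C@H]1CCOc2ccccc21.[Ir+:4]<-1<-2<-3<-45([N:6](C)CC[O:5]5)<-[cH]5[cH]1[cH-]2[cH]4[cH]53`.

A: Behind energies and geometries stands OrbMol v2, a neural network potential.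

B: In the organic partner, C7 carries O3 by a double bond and belongs to the indanone ring, beside the benzene ring. What does the metal hold?

A: In the starting complex Ir4 holds cyclopentadienyl and an amino alkoxide. H4 sits on Ir4, and H6 sits on N6, which also bears a methyl group. The charges drawn on the metal and on its ring cancel, and the complex is neutral.

B: And what kind of step is this?

A: What happens here is the reduction of a carbonyl group by an iridium hydride and the amine bound beside it.

B: Which bonds change, and how are the partners arranged?

A: By the drawing, C7-H4 and O3-H6 form, and Ir4-H4 and N6-H6 break. The two drawn molecules lie together as one complex at the start and at the end.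

B: The drawing gives only the ends. Does H4 reach C7 alone, or does H6 travel with it?

A: The hydride still bridges metal and carbon at the transition state, nearer to carbon, while the proton is on the move. The saddle-point length of O3-H6 is left out, as the method fixes it less well.

B: What are the lengths around H4?

A: In the reactant form Ir4-H4 is 1.58 Å, at the saddle point 1.91 Å. C7-H4 moves from 1.23 Å in the transition structure to 1.10 Å in the product form. The angle Ir4-H4-C7 is 149° in the transition state.

B: And around H6?

A: N6-H6 is 1.02 Å in the reactant form and 1.17 Å in the transition state. O3-H6 is 0.97 Å in the product form. At the saddle point the angle N6-H6-O3 comes to 169°.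

B: How does the carbonyl answer?

A: O3-C7 moves from 1.21 Å through 1.32 Å in the transition state to 1.41 Å.

B: Does the chelate stay on the metal throughout?

A: At the saddle point Ir4-N6 measures 2.08 Å; it is 2.13 Å in the reactant form and 1.94 Å in the product form. In the reactant form Ir4-O5 is 2.08 Å, at the saddle point 2.00 Å, in the product form 1.97 Å.

B: What does the passage cost?

A: OrbMol v2 approximates ωB97M-V/def2-TZVPD, and a small network trained at that level on like steps corrected its electronic energies.

B: Zero-point energy is not part of the electronic energies, while a hydrogen moves in this step.

A: Gas-phase electronic energy is meant, measured from the first minimum.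

B: The forward path takes a climb of 24.3 kcal/mol to the saddle point.

A: Just one starting arrangement and conformer of the partners was followed.

B: The end form faces an activation barrier of 16.9 kcal/mol for the way back.

A: And how do the ends compare?

B: Counted from the start, the final form is 7.4 kcal/mol higher.

A: The remaining steps of the cycle were not computed.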